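The two reactions as drawn are the methyl member, `c1cncc([C:3](c2cccnc2)=[O+:1][O-:4])c1.C[OH:2]>>C[O:2][C:3](c1cccnc1)(c1cccnc1)[O:1][OH:4]`, and the hydrogen member, `c1cncc([C:3](c2cccnc2)=[O+:1][O-:4])c1.[OH2:2]>>c1cncc([C:3](c2cccnc2)([O:1][OH:4])[OH:2])c1`. The pair shown is made of two reactions of a single class: each time, from left to right as drawn, an addition of the O-H bond of a single water or alcohol molecule across a carbonyl oxide, computed in the gas phase.

The same carbonyl oxide, `c1cncc([C:3](c2cccnc2)=[O+:1][O-:4])c1`, stands on the left-hand side of both reactions. In it, C3 carries two pyridine rings and a double bond to O1, and the formally positive O1 is bonded to the formally negative O4. Beside it stands a single molecule that holds the O2-H2 bond: methanol, `C[OH:2]`, in the methyl member and water, `[OH2:2]`, in the hydrogen member. The right-hand side of each reaction is one neutral molecule: `C[O:2][C:3](c1cccnc1)(c1cccnc1)[O:1][OH:4]` in the methyl member and `c1cncc([C:3](c2cccnc2)([O:1][OH:4])[OH:2])c1` in the hydrogen member. Both reactions change the same bonds between the same named atoms. The right-hand side has a new bond C3-O2 and a new bond O4-H2, which the left-hand side does not have. The O2-H2 bond is lost, and C3-O1 drops to a single bond. The one group that is changed stands on O2: a methyl group in the methyl member, and in the hydrogen member a hydrogen atom other than H2. On each side of both reactions this group sits directly on O2, an atom whose bonds change. On the left-hand side, H2 is the other atom bonded to O2. On the right-hand side, that place belongs to C3, with O2 between the group and C3.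

Both reaction energies are defined alike: the difference between the separate, relaxed molecules of the two sides, with the left-hand side subtracted; lower means more negative or less positive, and a lower member is named only where the two differ by more than 1.0 kcal/mol; reactants and products keep the structures optimised at B3LYP-D3(BJ)/def2-SVP, at whichever level their energy is computed; the reaction energies compared are electronic ones, for the gas phase. At B3LYP-D3(BJ)/def2-SVP the methyl member shows a reaction energy of -41.1 kcal/mol, the hydrogen member one of -40.6 kcal/mol; the two differ by 0.5 kcal/mol: too close to call. The reaction energies at ωB97M-V/def2-TZVP are -44.8 kcal/mol (the methyl member) and -42.8 kcal/mol (the hydrogen member): a difference of 2.0 kcal/mol, and the methyl member lies lower. The difference, the hydrogen member's reaction energy less the methyl member's, is itself a reaction energy: that of a formal exchange, the hydrogen member's reaction run forwards and the methyl member's run backwards. Putting ωB97M-V/def2-TZVP in place of B3LYP-D3(BJ)/def2-SVP shifts the methyl member's reaction energy by -3.7 kcal/mol and the hydrogen member's by -2.2 kcal/mol: the difference goes from +0.5 kcal/mol to +2.0 kcal/mol, a change of 1.5 kcal/mol. For this class the count runs over 156 pairs, which draw on 119 reactions: one reaction energy shifts by 1.4 kcal/mol and a pair's difference by 1.1 kcal/mol (median sizes); in eight pairs out of ten the difference changes by 1.8 kcal/mol at most; a lower member is named at B3LYP-D3(BJ)/def2-SVP in 99 pairs; at ωB97M-V/def2-TZVP that member stays lower in 85, gives way in 1, and the call is too close in 13; this pair was itself counted for the class. In the case of one more pair from this class, the difference at ωB97M-V/def2-TZVP can be put equal to the one at B3LYP-D3(BJ)/def2-SVP, a rule that is off by 1.8 kcal/mol or less eight times out of ten; of the 99 ranked pairs the ranking survives in 85; one reaction energy alone shifts by 1.4 kcal/mol in the median, more than the 1.1 kcal/mol of a difference but short of double; whether either level is right in itself, these counts do not say. Carried over unchanged, this pair's difference would be off by 1.5 kcal/mol, within the 1.8 kcal/mol allowed; and a ranking is possible at ωB97M-V/def2-TZVP (the methyl member lower) but not at B3LYP-D3(BJ)/def2-SVP.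

How often such an estimate holds was counted on some computed cases of the class; for further cases it may hold less often.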